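`n1c[cH:5][c:3]([c:1]2c1n(c(=O)c(C)[n:9]2)[C@@H](C1CC1)CC)-[c:7]1[cH:2]c(C#N)c(c[c:10]1[Cl:6])C`

We start from a fused pair of six-membered rings, both aromatic as drawn, and C3 of that pair is joined by a single bond to C7 of a benzene ring: `n1c[cH:5][c:3]([c:1]2c1n(c(=O)c(C)[n:9]2)[C@@H](C1CC1)CC)-[c:7]1[cH:2]c(C#N)c(c[c:10]1[Cl:6])C`. The step is the passage of two joined aromatic rings through one plane. Let us walk round the fused pair first. The ring that holds C3, C5 and C1 contains one nitrogen; its partner contains N9, a second nitrogen, a carbonyl and a methyl group. Behind both geometries and energies stands OrbMol v2 (a neural network potential). That second nitrogen carries a stereogenic carbon bearing an ethyl group and a cyclopropyl ring, at the end of the pair away from the axis. On the benzene ring, a nitrile sits on the carbon next to C2, and a methyl group sits on the carbon beyond it. The remaining ring carbon, between the methyl-bearing carbon and C10, carries a hydrogen. Of the four atoms beside the axis, C5 bears a hydrogen, C1 belongs to a fused ring, C2 bears a hydrogen and C10 bears a chlorine. We also mark N9, bonded to C1, on the board.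

The drawing leaves several things open. How far apart do the ring planes stand at rest? Which atoms pair up when the rings pass through one plane? How tight do those contacts get, and does the axis itself give way? How high is the barrier, and do the two ends come out level?

We take the shape first, at the three points. The angle between the two ring planes moves from about 65° through 0° at the top to about 65°. The potential mimics ωB97M-V with def2-TZVPD. In the flat form C1 lines up with C2, and C5 with C10. The torsion C1-C3-C7-C10 is 180° at the top. At the top, where C1 meets C2, N9···H2 is down to 1.94 Å. At the top, where C5 meets C10, H5···Cl6 is down to 2.21 Å. At the top C3-C7 reads 1.51 Å; it is 1.48 Å at the outset and 1.48 Å at the finish. At the outset the angle C1-C3-C7 is 121°, at the top 125°, at the finish 121°.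

Now we turn to the energies. Values are gas-phase electronic energy, counted from the starting minimum, unless said otherwise. The path passes through a saddle point 13.1 kcal/mol above the start in electronic energy, and we also write down 14.1 kcal/mol as the free energy of activation at 298 K (Grimme's treatment of low modes). The path was traced from a single initial conformer. The end minus the start comes to 0.0 kcal/mol in electronic energy, and the two count as level. The free energy of the step at 298 K comes to 0.0 kcal/mol. Only this passage was computed, not the one that brings C1 past C10.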